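What changes in `FC(F)(F)c1ccc[c:8](=[O:6])[nH:7]1.[OH2:2]>>FC(F)(F)c1ccc[c:8]([OH:6])[n:7]1.[OH2:2]` when the trifluoromethyl group is exchanged for a methyl group? The methyl member starts from `Cc1ccc[c:8](=[O:6])[nH:7]1`, with the same labels on the reacting atoms and one water molecule as its partner. On the left of the arrow, C8 carries O6 as a doubly bonded oxygen and N7 carries H7; on the right, O6 carries the former H2 and N7 carries no hydrogen. H7-N7 and O2-H2 break, H7-O2 and O6-H2 form, and C8-O6 drops to a single bond. The water molecule leaves the step holding H7 in place of H2, with O2 as the relay atom between N7 and O6. Each drawn ring has six atoms, with N7 and C8 adjacent. The exchanged group stands on the other ring carbon bonded to N7, next to an atom that gives up a bond. That carbon forms and breaks no bond in the step. Three questions are open: how high the barrier stands in each member, how each of the four bonds looks at the transition state, and where the step ends.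

Energies are given in electronic energy at ωB97M-V/def2-TZVP//B3LYP-D3(BJ)/ma-def2-SVP (with p functions on hydrogen) in a conductor-like polarizable continuum model of water and a barrier is counted from the separated molecules, unless something else is named; the geometries were optimised in that medium too. For the exchange itself, going from the trifluoromethyl member to the methyl member raises the barrier in electronic energy above the separated molecules at ωB97M-V/def2-TZVP//B3LYP-D3(BJ)/ma-def2-SVP (with p functions on hydrogen) in a conductor-like polarizable continuum model of water by 2.4 kcal/mol, from 8.4 kcal/mol to 10.8 kcal/mol.

The neighbour of the group, N7, holds H7, and the bond to ask about next is H7-N7. What length does it have at the transition state? H7-N7 at the transition state of the methyl member, 1.20 Å, is shorter than that bond at the transition state of the trifluoromethyl member, 1.36 Å. H7 travels on to O2, and the next question concerns H7-O2. H7-O2 at the transition state of the methyl member, 1.33 Å, is longer than that bond at the transition state of the trifluoromethyl member, 1.16 Å. H2 then passes from O2 to O6, at the other end of the relay. How long are the two bonds of that hydrogen? O2-H2 at the transition state of the methyl member, 1.41 Å, is longer than that bond at the transition state of the trifluoromethyl member, 1.13 Å, and O6-H2 at the transition state of the methyl member, 1.08 Å, is shorter than that bond at the transition state of the trifluoromethyl member, 1.34 Å.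

For what comes now, the bond orders are of Wiberg's kind, in the IAO basis, at B3LYP-D3(BJ)/ma-def2-SVP (with p functions on hydrogen). How far have the four bonds come? The mean share of their change in bond order that the four forming and breaking bonds have made at the transition state of the methyl member, 57%, is larger than that at the transition state of the trifluoromethyl member, 48%. Which bonds have moved on within each transition state? H7-N7 is further along than O6-H2 at the transition state of the trifluoromethyl member, and H7-N7 is further along than O2-H2 at the transition state of the trifluoromethyl member. At the transition state of the trifluoromethyl member, O6-H2 is less advanced than H7-O2, and at the transition state of the trifluoromethyl member, H7-O2 is further along than O2-H2. Of the two bonds of H2, O6-H2 and O2-H2 are about equally far along at the transition state of the trifluoromethyl member. Turning to the methyl member, O6-H2 is further along than H7-N7 at the transition state of the methyl member, and at the transition state of the methyl member, O2-H2 is further along than H7-N7. H7-O2 comes into the comparison as well: at the transition state of the methyl member, H7-O2 is less advanced than O6-H2, and at the transition state of the methyl member, H7-O2 is less advanced than O2-H2.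

How evenly do the four bonds change? The synchronicity at the transition state of the trifluoromethyl member, 0.87, and that at the transition state of the methyl member, 0.83, are about the same. Where does the saddle point stand on the path? The transition state is central in both members. Where does the step end? The reaction energy in electronic energy between the separate, relaxed molecules of the two sides at ωB97M-V/def2-TZVP//B3LYP-D3(BJ)/ma-def2-SVP (with p functions on hydrogen) in a conductor-like polarizable continuum model of water for the trifluoromethyl member, -0.4 kcal/mol, is lower than that for the methyl member, 4.8 kcal/mol. Does the H7-N7 distance at the transition state go along with the barrier here? In this pair the lower barrier in electronic energy above the separated molecules at ωB97M-V/def2-TZVP//B3LYP-D3(BJ)/ma-def2-SVP (with p functions on hydrogen) in a conductor-like polarizable continuum model of water goes with the longer H7-N7 distance at the transition state.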